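What barrier do two kinds of calculation give for the step `CC(=O)N(C)[C@H]1C[C@H:3]2[CH:7]=[N:5][C@@H:6]1[N:8]=[N:4]2>>CC(=O)N(C)[C@H]1C[CH:3]=[CH:7][N:5]=[CH:6]1.[N:4]#[N:8]`, and what is to be allowed for on a next step of its class? Two bonds have to break, C3-N4 and N8-C6, and no link between separate atoms has to be made. As drawn, from left to right, this step is a retro-Diels-Alder loss of dinitrogen from the bicyclic adduct of an azine and an alkene. The reactant `CC(=O)N(C)[C@H]1C[C@H:3]2[CH:7]=[N:5][C@@H:6]1[N:8]=[N:4]2` is a bicycle with C3 and C6 as its bridgeheads, each a ring carbon bearing one hydrogen. Three bridges of two atoms join them: N4-N8, drawn double; C7-N5, drawn double, with one hydrogen on C7 and none on N5; and a third bridge of two carbons. In that third bridge a methylene group stands on C3, and on C6 stands a ring carbon that bears an amide nitrogen with a methyl and an acetyl group. N4 and N8 leave as `[N:4]#[N:8]`, and N4-N8 rises to a triple bond. The six-membered ring of `CC(=O)N(C)[C@@H]1[CH:6]=[N:5][CH:7]=[CH:3]C1` has two new double bonds: C3-C7 rises to a double bond and C6-N5 rises to a double bond, while N5-C7 drops to a single bond. C3 now bears its hydrogen and the methylene group beside C7, and C6 its hydrogen and the amide-bearing carbon beside N5. Counted from the reactant at its lowest located minimum: electronic energies, gas phase, geometries from B3LYP-D3(BJ)/def2-SVP throughout. +1.4 kcal/mol: by so much this step's barrier moves from M06-2X/def2-TZVP, 8.8 kcal/mol, to ωB97M-V/def2-TZVP, 10.2 kcal/mol. In its class, 376 steps computed alike, the same change comes to +1.3 kcal/mol in the median and to between +1.2 kcal/mol and +1.5 kcal/mol in eight of ten: this step lies inside that span. The barrier at ωB97M-V/def2-TZVP of a next step computed alike is estimated by its barrier at M06-2X/def2-TZVP with the class's median added, give or take 0.2 kcal/mol: of the steps counted, eight of ten or more bear that out. This step's own two misses: 1.4 kcal/mol with nothing added, 0.1 kcal/mol with the median added (10.1 kcal/mol against 10.2 kcal/mol); the second is within the allowance. The 376 steps counted do not include this step.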